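What sits around the reacting atoms? `N#Cc1ccc([C:7](=[O:4])[SiH3:2])cc1>>N#Cc1ccc([C:7][O:4][SiH3:2])cc1` On the left, C7 is double-bonded to O4 and also carries a silyl group, through Si2, and a benzene ring with a cyano group para to C7. On the right, Si2 stands on O4, and C7 has just two bonds, one to O4 and one to the ring. The Si2-O4 bond forms, the Si2-C7 bond breaks, and C7-O4 drops to a single bond.

The step drawn here, read from left to right, is a 1,2-shift of silicon from carbon to oxygen in an acylsilane.

What should such a change cost? The forecaster reasoned that silicon should migrate willingly because the silicon-oxygen bond gained would be much stronger than the silicon-carbon bond lost. The forecaster judged that giving up the carbonyl pi bond and creating a carbene would be costly. The forecaster expected the balance to leave the product above the acylsilane. The forecaster pictured a triangular transition state, and it expected that saddle point to sit above the product.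

Any number needs its terms stated. The level is ωB97M-V/def2-TZVP//B3LYP-D3(BJ)/def2-SVP in the gas phase and the energies are given in electronic energy, unless something else is named; a barrier is counted from the reactant at its lowest located minimum.

So how high is the saddle point? The calculation assigns the step a barrier of 29.2 kcal/mol in electronic energy above the reactant at its lowest located minimum at ωB97M-V/def2-TZVP//B3LYP-D3(BJ)/def2-SVP in the gas phase. The blind forecast of 32.0 kcal/mol for the barrier in electronic energy above the reactant at its lowest located minimum at ωB97M-V/def2-TZVP//B3LYP-D3(BJ)/def2-SVP in the gas phase lies 2.8 kcal/mol over the calculated value.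

What does a bare electronic energy leave out? Zero-point energy comes next, and with it the step shows a barrier of 28.8 kcal/mol in electronic energy with zero-point energy above the reactant at its lowest located minimum at ωB97M-V/def2-TZVP//B3LYP-D3(BJ)/def2-SVP in the gas phase. Enthalpy answers with a barrier of 28.3 kcal/mol in enthalpy above the reactant at its lowest located minimum at ωB97M-V/def2-TZVP//B3LYP-D3(BJ)/def2-SVP in the gas phase. For free energy the calculation has a barrier of 29.7 kcal/mol in free energy (harmonic, 1 atm) above the reactant at its lowest located minimum at ωB97M-V/def2-TZVP//B3LYP-D3(BJ)/def2-SVP in the gas phase. Going from electronic energy to free energy (harmonic, 1 atm) at B3LYP-D3(BJ)/def2-SVP in the gas phase moves the barrier, counted from the reactant at its lowest located minimum, by 0.5 kcal/mol, which counts as about the same. Does the standard state matter? The answer here is a barrier of 29.7 kcal/mol in free energy (harmonic, 1 M) above the reactant at its lowest located minimum at ωB97M-V/def2-TZVP//B3LYP-D3(BJ)/def2-SVP in the gas phase.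

The soft vibrations deserve a second look. The treatment of low modes after Grimme gives each vibration an entropy between that of a harmonic oscillator and that of a free rotor, closer to the rotor the softer the vibration, while zero-point energy and enthalpy stay harmonic. This treatment yields a barrier of 29.3 kcal/mol in free energy (low modes after Grimme, 1 atm) above the reactant at its lowest located minimum at ωB97M-V/def2-TZVP//B3LYP-D3(BJ)/def2-SVP in the gas phase. The other standard state brings a barrier of 29.3 kcal/mol in free energy (low modes after Grimme, 1 M) above the reactant at its lowest located minimum at ωB97M-V/def2-TZVP//B3LYP-D3(BJ)/def2-SVP in the gas phase.

From where is the count made? One molecule goes in and one comes out, so there are no partners to separate. Another count gives the step a barrier of 29.2 kcal/mol in electronic energy above the minimum at the reactant end of the path at ωB97M-V/def2-TZVP//B3LYP-D3(BJ)/def2-SVP in the gas phase.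

And where does the step lead? The path ends with a reaction energy in electronic energy between the minima at the two ends of the path at ωB97M-V/def2-TZVP//B3LYP-D3(BJ)/def2-SVP in the gas phase that comes to 26.3 kcal/mol. The relaxed molecules show a reaction energy in electronic energy between the separate, relaxed molecules of the two sides at ωB97M-V/def2-TZVP//B3LYP-D3(BJ)/def2-SVP in the gas phase that comes to 26.3 kcal/mol. Beside these stands a reaction energy in electronic energy between the minima at the two ends of the path at B3LYP-D3(BJ)/def2-SVP in the gas phase that comes to 32.7 kcal/mol. The blind forecast of 21.0 kcal/mol for the reaction energy in electronic energy between the separate, relaxed molecules of the two sides at ωB97M-V/def2-TZVP//B3LYP-D3(BJ)/def2-SVP in the gas phase lies 5.3 kcal/mol under the calculated value.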